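Read as drawn, the step `CC(=O)N(C)[C@@]1(C)C[C@:6]2(C)[N:7]=[N:2][C@H:4]1[N:8]=[N:9]2>>CC(=O)N(C)[C@@]1(C)C[C:6](C)=[N:7][N:2]=[CH:4]1.[N:8]#[N:9]` has a methyl group on C6 and a hydrogen on C4, the two bridgehead carbons of the reactant. As drawn, from left to right, this step is a retro-Diels-Alder loss of dinitrogen from the bicyclic adduct of an azine and an alkene. Next to C4 stands a quaternary ring carbon that bears a methyl group and an amide nitrogen; this nitrogen carries a methyl group and an acetyl group. Next to C6 stands a methylene group, which links C6 to the quaternary carbon. Three bridges of two atoms each join the bridgeheads: the methylene and quaternary carbons, the doubly bonded pair N7 and N2, and the doubly bonded pair N8 and N9. N7 and N9 are attached to C6, and N2 and N8 to C4. Two bonds break, C6-N9 and N8-C4, and N9-N8 rises to a triple bond in the dinitrogen that leaves. Within the remaining six-membered ring, C6-N7 and C4-N2 each rise to a double bond and N2-N7 drops to a single bond. C6 and C4 now each have three bonded neighbours. On geometries from B3LYP-D3(BJ)/def2-SVP throughout: electronic energies in the gas phase, with barriers from the reactant at its lowest located minimum. This step's barrier reads 10.0 kcal/mol at B3LYP-D3(BJ)/def2-SVP and 12.6 kcal/mol at ωB97M-V/def2-TZVP, a move by +2.6 kcal/mol. In its class, 376 steps computed alike, the same change comes to +3.3 kcal/mol in the median and to between +2.8 kcal/mol and +3.8 kcal/mol in eight of ten: this step lies under the lower end of that span. What to allow for on a next step of this class computed alike: 0.5 kcal/mol around the barrier at B3LYP-D3(BJ)/def2-SVP with the class's median added, as in eight of ten or more of these steps. For this step the sum of 10.0 kcal/mol and the median is 13.3 kcal/mol; the barrier at ωB97M-V/def2-TZVP is 12.6 kcal/mol, 0.7 kcal/mol away, outside the allowance; without the median the distance is 2.6 kcal/mol. The 376 steps counted include this step.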